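Question: for the rearrangement `C/[CH:4]=[CH:2]/[CH2:3][CH2:6]/[CH:8]=[CH:1]/Cl>>C[C@@H:4]([CH:2]=[CH2:3])[C@@H:1](Cl)[CH:8]=[CH2:6]`, follow the changing bonds along the computed path and state where the transition state lies and what the barrier is.

The atoms in which the bonds change form a ring of six at the transition state: C1, C8, C6, C3, C2 and C4, and the calculation finds this ring in a chair shape. In the reactant `C/[CH:4]=[CH:2]/[CH2:3][CH2:6]/[CH:8]=[CH:1]/Cl` five of the six links of this ring are already there. C4 and C2 share a double bond, C2 is joined to C3, C3 to C6, C6 to C8, and C8 shares a double bond with C1. C4 carries a methyl group and C1 carries the chlorine atom. The sixth link, between the two ends C4 and C1, is absent in the reactant.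

The product `C[C@@H:4]([CH:2]=[CH2:3])[C@@H:1](Cl)[CH:8]=[CH2:6]` shows what has to happen. C4-C1 forms. C3-C6 breaks. C2-C3 rises to a double bond and C6-C8 rises to a double bond. C4-C2 drops to a single bond and C8-C1 drops to a single bond. One bond forms and one bond breaks, and C4 and C1 both become stereocentres, each with four different neighbours.

Three things are open. Do the bond changes come in one stage or in several? Where on the path does the transition state lie? How high is the barrier?

Two conventions are needed to answer. On the bonds, charges are IAO charges and bond orders are Wiberg bond orders in the IAO basis. On the energies, unless something else is named, an energy here is an electronic energy at B3LYP-D3(BJ)/def2-SVP in the gas phase, and a barrier is counted from the minimum at the reactant end of the path.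

The walk starts on the reactant side, and the two distances to look at are the gap between the ends C4 and C1 and the length of the central link C3-C6. In the computed path, at 23% of the stretch of the path in which the bonds change the electronic energy at B3LYP-D3(BJ)/def2-SVP in the gas phase is 22.0 kcal/mol above the minimum at the reactant end of the path, with C4-C1 at 2.36 Å (bond order 0.14), C3-C6 at 1.84 Å (0.79).

As for the course of the bond changes, along the path the bonds change in one stage. How far along does each of the two bonds reach the midpoint of its own change? For the new bond, C4-C1 is half changed at 53% of the stretch of the path in which the bonds change. For the bond that is given up, C3-C6 is half changed at 46% of that stretch.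

Next comes the top of the path. According to the calculation, the transition state comes at 51% of that stretch, and judged by how far the bond changes have come, the transition state is central.

The height of that top is the third question. The path itself has a 33.3 kcal/mol barrier in electronic energy above the minimum at the reactant end of the path at B3LYP-D3(BJ)/def2-SVP in the gas phase. A single-point energy on the same geometries gives a 39.5 kcal/mol barrier in electronic energy above the minimum at the reactant end of the path at ωB97M-V/def2-TZVP//B3LYP-D3(BJ)/def2-SVP in the gas phase.

What remains is the product end, where the same two distances are read again, now with C4 and C1 as neighbours in the chain and C3 and C6 as the ends of two separate vinyl groups. There, at 100% of the stretch of the path in which the bonds change the electronic energy at B3LYP-D3(BJ)/def2-SVP in the gas phase is 13.2 kcal/mol above the minimum at the reactant end of the path, with C4-C1 at 1.61 Å (bond order 0.92), C3-C6 at 2.61 Å (0.05).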